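Take the drawing: `C[C:1]#[N+:6][O-:7].Fc1ccc([C:4](c2ccccc2)=[S:5])cc1>>C[C:1]1=[N:6][O:7][C@@:4](c2ccccc2)(c2ccc(F)cc2)[S:5]1`. A methyl group sits on C1, which is triple-bonded to N6; N6 carries the plus charge and O7 the minus. On the other molecule, C4 bears a phenyl ring and a second phenyl ring with fluorine at its para position, and it is double-bonded to S5.

As drawn, from left to right, this step is a 1,3-dipolar cycloaddition of a nitrile oxide to a thiocarbonyl group. Partner A is `C[C:1]#[N+:6][O-:7]`, which bears C1, N6 and O7, and partner B is `Fc1ccc([C:4](=[S:5])c2ccccc2)cc1`, which bears C4 and S5.

Two bonds form, C1-S5 and O7-C4, and a five-membered ring closes. C1-N6 drops to a double bond and S5-C4 drops to a single bond. Anyone planning to make this ring has a few questions. How close are the ends when the ring starts to form? Do both new bonds close in one go, or does one wait for the other? Which partner gives electrons, what does it cost to bend each one into shape, and how high is the barrier?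

The optimised structure has C1-S5 at 2.35 Å and O7-C4 at 2.49 Å at the transition state. The finished ring has a C1-S5 distance of 1.77 Å at the product end of the path and an O7-C4 distance of 1.43 Å. Charges are IAO charges and bond orders are Wiberg bond orders in the IAO basis, at B3LYP-D3(BJ)/def2-SVP. On that measure, C1-S5 stands at 32% of its change in bond order at the transition state, and O7-C4 stands at 18% of its change in bond order. Along the path O7-C4 lags behind C1-S5, and along the path the bonds change in one stage. The saddle point is early.

Which partner gives electrons? The gap from the HOMO of partner B to the LUMO of partner A at B3LYP-D3(BJ)/def2-SVP, 6.6 eV, is larger than the gap from the HOMO of partner A to the LUMO of partner B at B3LYP-D3(BJ)/def2-SVP, 4.2 eV. The calculation puts a net charge of -0.01 e on partner A at the transition state and a net charge of 0.01 e on partner B at the transition state.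

Now for the energies. Energies are given in electronic energy at ωB97M-V/def2-TZVP//B3LYP-D3(BJ)/def2-SVP in the gas phase, unless something else is named, and a barrier is counted from the separated molecules. How high is the climb? This step has a 5.4 kcal/mol barrier in electronic energy above the separated molecules at ωB97M-V/def2-TZVP//B3LYP-D3(BJ)/def2-SVP in the gas phase. And the cost of bending each partner into shape? The electronic distortion energy of partner A at B3LYP-D3(BJ)/def2-SVP in the gas phase, 14.5 kcal/mol, is larger than that of partner B, 1.6 kcal/mol. Against that cost stands an electronic interaction energy of -15.5 kcal/mol between the two distorted partners at the transition state at B3LYP-D3(BJ)/def2-SVP in the gas phase. Where does the step end? The drawn product comes with a reaction energy in electronic energy between the separate, relaxed molecules of the two sides at ωB97M-V/def2-TZVP//B3LYP-D3(BJ)/def2-SVP in the gas phase that comes to -42.3 kcal/mol.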